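Look at the alkyne first. `Cl[C:1]#[CH:2]` is chloroethyne: C1 and C2 are joined by a triple bond, C1 carries a chlorine and C2 carries a hydrogen. That chlorine sits directly on a reacting atom, and it is the one substituent on the alkyne. C2 is the terminal carbon, and its hydrogen is the only other atom attached to the pair. The partner, `[NH:6]=[NH:9]`, is diimide. It has two nitrogens, N6 and N9, joined by a double bond, with H6 on N6 and H9 on N9. It carries nothing but those two hydrogens.

Written out with its labels, the reaction is `[NH:6]=[NH:9].Cl[C:1]#[CH:2]>>Cl[CH:1]=[CH2:2].[N:6]#[N:9]`. Both hydrogens come off diimide and go onto the alkyne in the same step. H6 moves from nitrogen to the terminal carbon: H6-C2 forms and H6-N6 breaks. H9 moves to the carbon that bears the chlorine: H9-C1 forms and N9-H9 breaks. Between the carbons, C2-C1 drops to a double bond. Between the nitrogens, N6-N9 rises to a triple bond.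

Two molecules come out. The nitrogens leave as dinitrogen, `[N:6]#[N:9]`, carrying neither hydrogen. The carbons end up in chloroethene, `[CH2:2]=[CH:1]Cl`. The chlorine is still on C1, which now also carries the former H9. C2 keeps the hydrogen it started with and has the former H6 beside it. Each carbon has taken up one hydrogen. The bond from C1 to chlorine is drawn the same on both sides of the arrow, and the alkyne has become an alkene with its chlorine in the same place.

This reaction's class has a card, which rests on 43 reactions of our own computing; each is, as drawn, a diimide reduction of an alkyne, and has a path that joins its two ends; all of them pair diimide in its cis form with ethyne or another terminal alkyne. The level is ωB97M-V/def2-TZVP//B3LYP-D3(BJ)/def2-SVP in the gas phase, the energies are electronic, and a barrier counts from the separated molecules. Eight of ten barriers of the card lie between 2.1 kcal/mol and 3.9 kcal/mol; the median is 3.4 kcal/mol. Tried on its own members, each left out in turn, the median of the others misses the calculated barrier by 0.6 kcal/mol on the mean; 95% of these estimates lie within two kcal/mol. This reaction's own estimate, made without it, is 3.4 kcal/mol. The calculation gives a barrier of 3.6 kcal/mol. That lies inside the span of the card's middle eight tenths. The estimate came out 0.2 kcal/mol too low, a miss smaller than the card's mean error of 0.6 kcal/mol. At the saddle point, H6-C2: between 1.67 Å and 1.75 Å in eight of ten of the card's reactions, 1.72 Å by the card's estimate, 1.80 Å in the calculation; H9-C1: between 1.72 Å and 1.78 Å in eight of ten of the card's reactions, 1.75 Å by the card's estimate, 1.81 Å in the calculation; H6-N6: between 1.11 Å and 1.13 Å in eight of ten of the card's reactions, 1.11 Å by the card's estimate, 1.10 Å in the calculation; N9-H9: between 1.10 Å and 1.11 Å in eight of ten of the card's reactions, 1.11 Å by the card's estimate, 1.09 Å in the calculation. The saddle point is early, judged by how far the bond changes have come.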